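Here is our reaction; read its groups off the drawing with me: `N#CC[N:9]=[N+:6]=[N-:8].CC[C:5](C)=[CH2:7]>>CC[C@:5]1(C)[N:8]=[N:6][N:9](CC#N)[CH2:7]1`. What sits on the azide? N9, the nitrogen at the inner end of the chain of three, carries a cyanomethyl group, which is a methylene joined to a cyano group. N6 is the central nitrogen, drawn with a formal positive charge, and N8 is the bare terminal nitrogen, drawn with a formal negative charge. What sits on the alkene? C7 is a methylene end with two hydrogens, and C5, its partner in the double bond, carries a methyl group and an ethyl group.

Now compare the two sides of the arrow, and you can list the changes yourself. Which nitrogen goes to which carbon? N9, the one with the cyanomethyl group, is bonded to the methylene end C7 in the product, so N9-C7 forms. The terminal N8 is bonded to C5, so N8-C5 forms. N9-N6, drawn double in the azide, drops to a single bond. C7-C5, drawn double in the alkene, drops to a single bond as well. N6-N8 is drawn double on both sides of the arrow. And the cyano group? Its carbon-nitrogen triple bond is drawn unchanged, and its methylene still links it to N9.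

What do you get? Walk round the ring of the product: C5, N8, N6, N9, C7 and back to C5. That makes five atoms, three of them nitrogen. C5 now bears four different groups, namely the methyl group, the ethyl group, N8 and C7, so it is a stereocentre in the drawn product. Both new bonds, N9-C7 and N8-C5, form in the same step. At the saddle point the reacting atoms form a ring of five atoms.

No structure was relaxed in a solvent: each number there rests on single points at the gas-phase geometries and is set against the gas phase; energies are electronic, at B3LYP-D3(BJ)/def2-SVP, the barrier counted from the complex of the two partners; 0.5 kcal/mol or less counts as about the same. For the closing of this ring the calculation gives a barrier of 18.4 kcal/mol in the gas phase. For acetonitrile, the conductor-like model raises the barrier by 0.7 kcal/mol; SMD raises it by 0.2 kcal/mol: the second counts as about the same as in the gas phase. For toluene, the conductor-like model raises the barrier by 0.4 kcal/mol; SMD lowers it by 0.3 kcal/mol: both count as about the same as in the gas phase. Acetonitrile and toluene leave the barrier about where the other does, 0.3 kcal/mol apart, both in the conductor-like model. By charge is meant the IAO charge. The labelled atoms are the three azide nitrogens N9, N6 and N8 and the two alkene carbons C5 and C7; at them N9-C7 and N8-C5 form, while N9-N6 and C7-C5 drop to a single bond. The labelled atoms bear 0.30 e less charge, whatever its sign, at the transition state than at the reactant end of the path. Take 100 steps computed alike whose labelled atoms bear over 0.10 e less charge, signs aside, at the transition state: acetonitrile in the conductor-like model lowers the barrier in 31 of them, leaves it about the same in 36 and raises it in 33; this step is among the 33 with the higher barrier; in SMD acetonitrile leaves this step's barrier about the same.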